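Student: How close can somebody come to the boat transition state of this rearrangement from the drawing alone?

Let us take stock of what the forecaster could see. It had the two structures, `CC(C)[C@@H:6]([CH:5]=[CH2:2])[O:7][C:9](C)=[CH2:4]` and `CC(C)/[CH:6]=[CH:5]/[CH2:2][CH2:4][C:9](C)=[O:7]`, the list of bonds that change, the method and the medium, and the word that the six reacting atoms form a boat-shaped ring. It saw no energy, no distance and no bond order.

The drawing itself says a good deal. C6 carries the isopropyl group, the oxygen O7 and the vinyl group with C5 and C2. O7 is joined to C9, which bears a methyl group and the methylene end C4. C4-C2 forms and O7-C6 breaks. C9-O7 rises to a double bond and C6-C5 rises to a double bond. C4-C9 drops to a single bond, and C5-C2 drops to a single bond.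

From there the forecaster reasoned toward a barrier. It thought that the methyl group on C9 would feed the developing carbonyl group and make the breaking side easier. The boat was expected to suffer from eclipsing and to cost extra energy over the chair. The forecaster reasoned that the isopropyl group on C6 would steady some positive character there, so that the breaking bond should be stretched clearly beyond an ordinary single bond. The new carbon-carbon contact was expected to be still distant but already closing. The forecaster judged both bonds to be roughly midway through their change, and it concluded that the transition state should be central.

Now the geometry of the computed saddle point. The optimised structure has a C4-C2 distance of 2.44 Å at the transition state, against a C4-C2 distance of 1.55 Å at the product end of the path. The blind forecast of 2.25 Å for C4-C2 at the transition state was 0.19 Å too short. The ether bond starts from an O7-C6 distance of 1.43 Å at the reactant end of the path and reaches an O7-C6 distance of 1.98 Å at the transition state. For this bond, the forecast of 2.00 Å for O7-C6 was 0.02 Å too long, which counts as a hit.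

Next, how far have the two bonds come? A word on the measures: the charges are IAO charges and the bond orders are of Wiberg's kind, in the IAO basis, at B3LYP-D3(BJ)/def2-SVP. By these measures, C4-C2 stands at 28% of its change in bond order at the transition state, and O7-C6 stands at 59% of its change in bond order. C4-C2 has thus come less far than the forecaster expected when it put both bonds roughly midway. In the calculation, on average the two forming and breaking bonds stand at 44% of their change in bond order. On where the saddle point lies, the blind forecast that the transition state would be central holds: the transition state is central.

The height is left. As a convention, energies are given in electronic energy at ωB97X-D/def2-TZVP//B3LYP-D3(BJ)/def2-SVP in the gas phase, unless something else is named, and a barrier is counted from the minimum at the reactant end of the path. The climb comes out as a barrier of 33.9 kcal/mol in electronic energy above the minimum at the reactant end of the path at ωB97X-D/def2-TZVP//B3LYP-D3(BJ)/def2-SVP in the gas phase. The blind forecast of 32.0 kcal/mol for the barrier in electronic energy above the minimum at the reactant end of the path at ωB97X-D/def2-TZVP//B3LYP-D3(BJ)/def2-SVP in the gas phase was 1.9 kcal/mol too low, which counts as a hit.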